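Take the two molecules in `C[N+:5](=[CH2:3])[N-:6]C(=O)C(F)(F)F.CC[C:8](C)=[CH2:4]>>CC[C@@:8]1(C)[N:6](C(=O)C(F)(F)F)[N:5](C)[CH2:3][CH2:4]1` and look at what sits on the labelled atoms. N5 has a positive formal charge and carries a methyl group, and it is doubly bonded to C3, a methylene end. Its neighbour N6 has a negative formal charge and carries a carbonyl group with a trifluoromethyl group on it. In the alkene, C4 is a methylene end, and C8 carries a methyl group and an ethyl group.

As drawn, from left to right, this step is a 1,3-dipolar cycloaddition of an azomethine imine to an alkene.

What must change? Two bonds form, C3-C4 and N6-C8. C3-N5 drops to a single bond, and C4-C8 drops to a single bond. The product `CC[C@:8]1(C)[CH2:4][CH2:3][N:5](C)[N:6]1C(=O)C(F)(F)F` has a five-membered ring made of C3, C4, C8, N6 and N5. The transition state is endo, with the methyl group on the alkene as the reference group.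

The saddle point and the minima on both sides were optimised at B3LYP-D3(BJ)/def2-SVP, and every other level you meet below is a single point on those geometries. Two questions are open. How high is the barrier, and how far does that number differ from level to level? For what comes next, energies are given in electronic energy at B3LYP-D3(BJ)/def2-SVP in the gas phase and a barrier is counted from the separated molecules, unless something else is named.

What do you get at the geometry's own level? The calculation puts the saddle point at a barrier of 2.2 kcal/mol at B3LYP-D3(BJ)/def2-SVP in the gas phase, in electronic energy, above the separated molecules. For the step as a whole, you get a reaction energy of -45.8 kcal/mol at B3LYP-D3(BJ)/def2-SVP in the gas phase, in electronic energy, between the separate, relaxed molecules of the two sides.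

Now, what about another basis set? Take B3LYP-D3(BJ)/6-31G(d). Here the step comes with a reaction energy of -45.7 kcal/mol at B3LYP-D3(BJ)/6-31G(d)//B3LYP-D3(BJ)/def2-SVP in the gas phase, in electronic energy, between the separate, relaxed molecules of the two sides. Going from B3LYP-D3(BJ)/def2-SVP to B3LYP-D3(BJ)/6-31G(d)//B3LYP-D3(BJ)/def2-SVP, in electronic energy in the gas phase, lowers the barrier, counted from the separated molecules, by 1.2 kcal/mol. That places the saddle point at a barrier of 1.0 kcal/mol at B3LYP-D3(BJ)/6-31G(d)//B3LYP-D3(BJ)/def2-SVP in the gas phase, in electronic energy, above the separated molecules, and a second starting point yields a barrier of 10.2 kcal/mol at B3LYP-D3(BJ)/6-31G(d)//B3LYP-D3(BJ)/def2-SVP in the gas phase, in electronic energy, above the complex of the two partners. The depth of the complex is no sharp number here: in a double-zeta basis close partners borrow each other's basis functions, and that lowers both the complex and the transition state by a few kcal/mol against the separated molecules.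

Which basis set comes next? You now turn to B3LYP-D3(BJ)/def2-TZVP. With it, the saddle point stands at a barrier of 7.8 kcal/mol at B3LYP-D3(BJ)/def2-TZVP//B3LYP-D3(BJ)/def2-SVP in the gas phase, in electronic energy, above the separated molecules. Going from B3LYP-D3(BJ)/def2-SVP to B3LYP-D3(BJ)/def2-TZVP//B3LYP-D3(BJ)/def2-SVP, in electronic energy in the gas phase, raises the barrier, counted from the separated molecules, by 5.6 kcal/mol. The step as a whole comes to a reaction energy of -35.5 kcal/mol at B3LYP-D3(BJ)/def2-TZVP//B3LYP-D3(BJ)/def2-SVP in the gas phase, in electronic energy, between the separate, relaxed molecules of the two sides.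

And with a second functional? That brings you to ωB97X-D/def2-TZVP. For the step as a whole, the calculation has a reaction energy of -45.0 kcal/mol at ωB97X-D/def2-TZVP//B3LYP-D3(BJ)/def2-SVP in the gas phase, in electronic energy, between the separate, relaxed molecules of the two sides. The saddle point now lies at a barrier of 9.2 kcal/mol at ωB97X-D/def2-TZVP//B3LYP-D3(BJ)/def2-SVP in the gas phase, in electronic energy, above the separated molecules. Going from B3LYP-D3(BJ)/def2-SVP to ωB97X-D/def2-TZVP//B3LYP-D3(BJ)/def2-SVP, in electronic energy in the gas phase, raises the barrier, counted from the separated molecules, by 7.0 kcal/mol.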